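`COC(=O)[C:4]1=[C:5](c2ccccc2F)[N:1](C)[C:8](=[O:3])[C:7]1=[O:6]>>COC(=O)[C:4](/[C:5](c1ccccc1F)=[N:1]/C)=[C:7]=[O:6].[C-:8]#[O+:3]`

`COC(=O)[C:4]1=[C:5](C(F)(F)F)[N:1](C)[C:8](=[O:3])[C:7]1=O>>COC(=O)[C:4](/[C:5](C(F)(F)F)=[N:1]/C)=[C:7]=O.[C-:8]#[O+:3]`

Taken from left to right as drawn, the one reaction is a loss of carbon monoxide from a pyrrole-2,3-dione to an imidoylketene and so is the other.

One swap separates the two: C5 carries a 2-fluorophenyl group in the 2-fluorophenyl member and a trifluoromethyl group in the trifluoromethyl member.

Left-hand side: one molecule, built on a five-membered ring. Going round it, the ring runs N1, C8, C7, C4, C5 and back to N1, with C8 and C7 both carbonyl carbons. Right-hand side: two molecules, the open-chain imidoylketene and carbon monoxide, the latter being just C8 and O3.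

Two bonds break, N1-C8 and C8-C7, so the ring is open and C8 is cut off with its oxygen. No pair of atoms that was unconnected on the left is bonded on the right. What the right-hand side has instead are changed multiplicities. N1-C5 rises to a double bond. C7-C4 rises to a double bond, which gives the ketene end. C8-O3 rises to a triple bond. C4-C5 drops to a single bond.

Now the position of the changed group. It is bonded to C5 on both sides, in the ring on the left and in the imidoylketene on the right; carbon monoxide holds no part of it. C5 is itself an atom whose bonds change, and it is next to N1, one end of the broken N1-C8. C8 lies two bonds from C5, by way of N1.

Neither the level nor the medium changes: each number is a reaction energy at B3LYP-D3(BJ)/def2-SVP in the gas phase; one definition serves both members: right-hand side less left-hand side, taken between the separate, relaxed molecules of the two sides; structures are not part of the comparison: reactants and products are those of B3LYP-D3(BJ)/def2-SVP, and so are the harmonic frequencies; which member has the lower, that is the more negative, reaction energy is said only for differences above 1.0 kcal/mol; a molecule's zero-point-corrected energy takes in, beside the electronic energy, the energy that its harmonic vibrations keep at absolute zero.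

For the reaction energy in electronic energy the calculation returns 39.1 kcal/mol for the 2-fluorophenyl member and 35.2 kcal/mol for the trifluoromethyl member; the two differ by 3.9 kcal/mol, with the trifluoromethyl member the lower.

The 2-fluorophenyl member has a reaction energy of 34.4 kcal/mol in the zero-point-corrected energy, the trifluoromethyl member one of 30.6 kcal/mol: the trifluoromethyl member is lower in reaction energy by 3.8 kcal/mol.

The difference, the trifluoromethyl member's reaction energy less the 2-fluorophenyl member's, is what a formal exchange would cost or give: the trifluoromethyl member's reaction forwards together with the 2-fluorophenyl member's backwards.

Between electronic energy and the zero-point-corrected energy the shifts in reaction energy are -4.7 kcal/mol for the 2-fluorophenyl member, -4.6 kcal/mol for the trifluoromethyl member; the difference between the two changes by 0.1 kcal/mol, from -3.9 kcal/mol to -3.8 kcal/mol.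

For 202 pairs from 139 reactions of the class, the median shift of a reaction energy is 4.8 kcal/mol in size, the median change of a difference 0.1 kcal/mol; eight in ten differences change by 0.2 kcal/mol or less; of 150 pairs with a lower member in electronic energy, that member is still the lower in the zero-point-corrected energy in 149, the other one in none, and the call is too close in 1; this pair is part of that count.

In the case of one more pair from this class, the difference in electronic energy is kept as the estimate in the zero-point-corrected energy, with 0.2 kcal/mol either way covering eight cases out of ten; of the 150 ranked pairs the ranking survives in 149; one reaction energy alone shifts by 4.8 kcal/mol in the median, at least double the 0.1 kcal/mol of a difference; the counts compare one setting with the other and give no verdict on the harmonic treatment.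

In this pair the difference changes by 0.1 kcal/mol, within the rule's 0.2 kcal/mol; in electronic energy as in the zero-point-corrected energy, the lower reaction energy belongs to the trifluoromethyl member.

How often such an estimate holds was counted on some computed cases of the class; for further cases it may hold less often.

On the same geometries the more reliable ωB97M-V/def2-TZVP gives electronic reaction energies of +28.4 kcal/mol for the 2-fluorophenyl member and +24.4 kcal/mol for the trifluoromethyl member.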